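How high is the barrier for the loss of carbon dioxide from `O=[C:5]1[CH2:1][CH:3]=[C:9](c2cccc(F)c2)[CH2:7][O:6]1`, given that one saddle point can be quoted as several numbers?

The reactant is a six-membered ring closed through the ester oxygen. C5 carries the carbonyl oxygen and sits between C1 and O6. C3 and C9 share the ring double bond. C9 bears an aryl group with a fluorine in the meta position, and the methylene C7 joins C9 to O6. Two bonds must break, C1-C5 and C7-O6. O6-C5 rises to a double bond, giving `O=C=O`. C1-C3 and C9-C7 each rise to a double bond and C3-C9 drops to a single bond, giving the diene `C=CC(=C)c1cccc(F)c1`.

The forecaster reasoned that two strong sigma bonds must stretch before carbon dioxide and the new diene repay the cost. It expected the aryl group on C9 to lower that cost somewhat. For the reaction energy the forecaster reasoned that the loss of two sigma bonds and a ring would be offset by a new carbon-oxygen pi bond and a diene conjugated with the aryl ring. It expected the electronic energy to end close to thermoneutral and slightly uphill.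

Any barrier needs a stated convention. What follows is electronic energy at ωB97M-V/def2-TZVP on geometries from B3LYP-D3(BJ)/def2-SVP in the gas phase wherever nothing else is named, with each barrier counted from the reactant at its lowest located minimum. For this step the calculation finds a barrier of 46.2 kcal/mol in electronic energy above the reactant at its lowest located minimum at ωB97M-V/def2-TZVP//B3LYP-D3(BJ)/def2-SVP in the gas phase. The blind forecast of 41.0 kcal/mol for the barrier in electronic energy above the reactant at its lowest located minimum at ωB97M-V/def2-TZVP//B3LYP-D3(BJ)/def2-SVP in the gas phase lies 5.2 kcal/mol under the calculated value. Turning to the two sides of the reaction, the blind forecast of 4.0 kcal/mol for the reaction energy in electronic energy between the separate, relaxed molecules of the two sides at ωB97M-V/def2-TZVP//B3LYP-D3(BJ)/def2-SVP in the gas phase lies 2.0 kcal/mol over the calculated value and counts as a hit.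

Zero-point energy is the vibrational energy that a molecule retains even at absolute zero. Taking that term along, the climb comes out as a barrier of 43.6 kcal/mol in electronic energy with zero-point energy above the reactant at its lowest located minimum at ωB97M-V/def2-TZVP//B3LYP-D3(BJ)/def2-SVP in the gas phase. Enthalpy comes next, with a barrier of 43.7 kcal/mol in enthalpy above the reactant at its lowest located minimum at ωB97M-V/def2-TZVP//B3LYP-D3(BJ)/def2-SVP in the gas phase. The step to free energy leads to a barrier of 43.9 kcal/mol in free energy (harmonic, 1 atm) above the reactant at its lowest located minimum at ωB97M-V/def2-TZVP//B3LYP-D3(BJ)/def2-SVP in the gas phase. The treatment of low modes then gives a barrier of 43.8 kcal/mol in free energy (low modes after Grimme, 1 atm) above the reactant at its lowest located minimum at ωB97M-V/def2-TZVP//B3LYP-D3(BJ)/def2-SVP in the gas phase. The standard state comes last, and with it the saddle point stands at a barrier of 43.8 kcal/mol in free energy (low modes after Grimme, 1 M) above the reactant at its lowest located minimum at ωB97M-V/def2-TZVP//B3LYP-D3(BJ)/def2-SVP in the gas phase.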